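The forecaster could see the drawn structures, the bonds that change, the level of theory and the medium, and it could see no number from the calculation: no length, no energy and no charge. The scheme it worked from is `Fc1cccc([N:8]=[N+:3]=[N-:1])c1.C[C:9]#[C:5]c1ccoc1>>C[c:9]1[n:1][n:3][n:8](-c2cccc(F)c2)[c:5]1-c1ccoc1`. The step drawn here, read from left to right, is a 1,3-dipolar cycloaddition of an azide to an alkyne. Partner A is `[N-:1]=[N+:3]=[N:8]c1cccc(F)c1`, which bears N1, N3 and N8, and partner B is `C[C:9]#[C:5]c1ccoc1`, which bears C5 and C9.

Start with the drawing, the way you would with any scheme on a whiteboard. Partner A carries a benzene ring with a fluorine on it, and that ring sits on N8. N1 is the free end of the chain, and N3 stands between N1 and N8. In the drawing N3 has the formal positive charge and N1 the formal negative charge. Partner B has its triple bond between C5 and C9, with a methyl group on C9 and a furan ring on C5. The product is a five-membered ring. Two bonds form, N8-C5 and N1-C9. The methyl group and the furan ring stay where they were, and so does the fluorine-bearing ring.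

The forecaster reasoned that with no metal or catalyst present the barrier would be that of a plain addition between two closed-shell partners. It reasoned that partner A would have to bend and partner B would have to distort before the orbitals overlapped well. The forecaster expected the fluorine-bearing ring on N8 to lower the barrier slightly against an alkyl group on that nitrogen. It also expected partner B, with a substituent on each alkyne carbon, to cost more than an alkyne with a free end. The forecaster mistook N1 for the more nucleophilic end of partner A, which in an azide is the substituted nitrogen, N8. From that premise it reasoned that N1 would reach toward C9 the more readily. It expected the furan ring at C5 and what it took to be the weaker electronic match at that end to hold N8-C5 back, so N8-C5 should stay the longer of the two contacts at the transition state. The forecaster concluded that both new bonds would still be far from their final lengths, and that the transition state would be early.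

Now the calculation, beginning with the path itself: the path has a single stage. Take the contact at the furan end, where the optimised structure has N8-C5 measuring 2.32 Å at the transition state. The forecast of 2.31 Å for N8-C5 was 0.01 Å too short, which counts as a hit. At the methyl end the computed geometry has N1-C9 measuring 2.07 Å. The forecast of 2.19 Å for N1-C9 was 0.12 Å too long, which counts as a hit. The finished ring has N8-C5 measuring 1.37 Å at the product end of the path and N1-C9 measuring 1.36 Å.

Distances alone give only part of the story at the saddle point. The bond orders are of Wiberg's kind, in the IAO basis and the charges are IAO charges, at B3LYP-D3(BJ)/def2-SVP. The saddle point carries an N8-C5 bond order of 0.21 at the transition state and an N1-C9 bond order of 0.35. The partners' own bonds show an N3-N1 bond order of 2.09 and a C5-C9 bond order of 2.40. N8-C5 has covered 17% of the way to its product bond order, and N1-C9 has covered 26% of the way to its product bond order. On average the two forming bonds stand at 22% of their change in bond order. The blind forecast that the transition state would be early holds: the transition state is early.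

Charge between the partners is the next thing to look at: partner A has taken up 0.08 e of charge at the transition state, and partner B has given up 0.08 e of charge at the transition state. On the frontier orbitals, the gap from the HOMO of partner A to the LUMO of partner B at B3LYP-D3(BJ)/def2-SVP, 6.3 eV, is larger than the gap from the HOMO of partner B to the LUMO of partner A at B3LYP-D3(BJ)/def2-SVP, 4.8 eV.

That leaves the energy of the step. Here the level is ωB97M-V/def2-TZVP//B3LYP-D3(BJ)/def2-SVP in the gas phase, energies are told in electronic energy and a barrier is measured from the complex of the two partners, save where something else is named. Over the whole step the calculation has a reaction energy of -61.5 kcal/mol in electronic energy between the minima at the two ends of the path at ωB97M-V/def2-TZVP//B3LYP-D3(BJ)/def2-SVP in the gas phase. The climb has its price in reshaping the two molecules. The electronic distortion energy of partner B at B3LYP-D3(BJ)/def2-SVP in the gas phase, 9.8 kcal/mol, is smaller than that of partner A, 20.9 kcal/mol. Set against that price is an electronic interaction energy of -16.9 kcal/mol between the two distorted partners at the transition state at B3LYP-D3(BJ)/def2-SVP in the gas phase. The 20.9 kcal/mol of electronic energy to distort partner A, the 9.8 kcal/mol of electronic energy to distort partner B and the electronic interaction energy of -16.9 kcal/mol between them add up to the barrier of 13.8 kcal/mol in electronic energy above the separated molecules at B3LYP-D3(BJ)/def2-SVP in the gas phase. The step has to clear a 27.3 kcal/mol barrier in electronic energy above the complex of the two partners at ωB97M-V/def2-TZVP//B3LYP-D3(BJ)/def2-SVP in the gas phase. The blind forecast of 26.5 kcal/mol for the barrier in electronic energy above the complex of the two partners at ωB97M-V/def2-TZVP//B3LYP-D3(BJ)/def2-SVP in the gas phase was 0.8 kcal/mol too low, which counts as a hit.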